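The drawing `O=[N+]([O-])c1ccc([N:5]=[N+:1]=[N-:9])cc1.C[Se][CH:3]=[CH2:4]>>C[Se][C@@H:3]1[N:5](c2ccc([N+](=O)[O-])cc2)[N:1]=[N:9][CH2:4]1` puts a benzene ring on N5, and that ring carries a nitro group at the position opposite N5. N5 stands at one end of the chain of N5, N1 and N9, with a formal positive charge on N1 and a formal negative charge on N9, which carries no substituent. On the alkene, C3 bears a selenium atom with its methyl group, and C4 is a plain methylene end. Two new bonds, N5-C3 and N9-C4, close a ring of five atoms. C3-C4 drops to a single bond, and N5-N1 drops to a single bond. In the product, the ring nitrogen with the aromatic group therefore stands next to the ring carbon with the selenium. As drawn, from left to right, this step is a 1,3-dipolar cycloaddition of an azide to an alkene.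

How high is the saddle point between the two ends of this step? What happens to that number when the kind of energy changes, and where does the count begin? The setting, unless another is named: electronic energy, ωB97M-V/def2-TZVP//B3LYP-D3(BJ)/def2-SVP, the gas phase, with a barrier measured from the separated molecules. For the bare electronic energy, the calculation gives a barrier of 19.0 kcal/mol above the separated molecules, in electronic energy at ωB97M-V/def2-TZVP//B3LYP-D3(BJ)/def2-SVP in the gas phase.

Zero-point energy is the vibrational energy that a molecule retains even in its lowest vibrational state. The same saddle point then carries a barrier of 19.9 kcal/mol above the separated molecules, in electronic energy with zero-point energy at ωB97M-V/def2-TZVP//B3LYP-D3(BJ)/def2-SVP in the gas phase. The step to enthalpy brings a barrier of 19.6 kcal/mol above the separated molecules, in enthalpy at ωB97M-V/def2-TZVP//B3LYP-D3(BJ)/def2-SVP in the gas phase. Free energy enters with a barrier of 32.0 kcal/mol above the separated molecules, in free energy (harmonic, 1 atm) at ωB97M-V/def2-TZVP//B3LYP-D3(BJ)/def2-SVP in the gas phase. A separate treatment of the low modes turns this into a barrier of 33.6 kcal/mol above the separated molecules, in free energy (low modes after Grimme, 1 atm) at ωB97M-V/def2-TZVP//B3LYP-D3(BJ)/def2-SVP in the gas phase. The standard state is the remaining change: the harmonic treatment then comes to a barrier of 30.1 kcal/mol above the separated molecules, in free energy (harmonic, 1 M) at ωB97M-V/def2-TZVP//B3LYP-D3(BJ)/def2-SVP in the gas phase. With the low modes treated separately, the computed value is a barrier of 31.7 kcal/mol above the separated molecules, in free energy (low modes after Grimme, 1 M) at ωB97M-V/def2-TZVP//B3LYP-D3(BJ)/def2-SVP in the gas phase.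

All of these values start from the separated molecules. The two partners also form a complex, the minimum at the reactant end of the path, and the count can start there as well. From that minimum, the calculation arrives at a barrier of 24.5 kcal/mol above the complex of the two partners, in electronic energy at ωB97M-V/def2-TZVP//B3LYP-D3(BJ)/def2-SVP in the gas phase. The same starting point yields a barrier of 26.2 kcal/mol above the complex of the two partners, in free energy (low modes after Grimme, 1 M) at ωB97M-V/def2-TZVP//B3LYP-D3(BJ)/def2-SVP in the gas phase. How far apart do the two starting points lie? Counted from the complex of the two partners the barrier in electronic energy at B3LYP-D3(BJ)/def2-SVP in the gas phase is 7.6 kcal/mol higher than counted from the separated molecules. Keep basis-set superposition in mind: with a double-zeta basis, partners that sit close use each other's basis functions, so the complex and the saddle point both come out a few kcal/mol too low relative to the separated molecules.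

Where does the step lead? The path closes with a reaction energy that comes to -23.3 kcal/mol between the minima at the two ends of the path, in electronic energy at B3LYP-D3(BJ)/def2-SVP in the gas phase. The ring also shows a reaction energy that comes to -27.1 kcal/mol between the minima at the two ends of the path, in electronic energy at ωB97M-V/def2-TZVP//B3LYP-D3(BJ)/def2-SVP in the gas phase.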